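`FC(F)(F)c1ccc(/[CH:9]=[CH:3]/[CH2:1][SiH3:7])cc1>>FC(F)(F)c1ccc([C@@H:9]([CH:3]=[CH2:1])[SiH3:7])cc1`

`CC(C)/[CH:9]=[CH:3]/[CH2:1][SiH3:7]>>CC(C)[C@H:9]([CH:3]=[CH2:1])[SiH3:7]`

Taken from left to right as drawn, the one reaction is a 1,3-silyl shift of an allylsilane and so is the other.

The single change between the two structures is the group on C9: the 4-(trifluoromethyl)phenyl member has a 4-(trifluoromethyl)phenyl group there, the isopropyl member an isopropyl group. On the left-hand side of each reaction stands an allylsilane, with a double bond between C9 and C3, a single bond from C3 to the methylene carbon C1, and the silyl group, with its silicon Si7, on C1. On the right-hand side stands an isomer of that allylsilane: a terminal alkene whose methylene end is C1, with C9 as a stereocentre bearing Si7, C3, one hydrogen and the changed group. In both reactions Si7-C9 is the new bond of the right-hand side and Si7-C1 is lost, while C1-C3 rises to a double bond and C3-C9 drops to a single bond. On each side the changed group sits on C9, an atom whose bonds change: on the left-hand side that atom belongs to the double bond, on the right-hand side it holds Si7, and C3 stands between it and C1.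

Neither kind of energy has structures of its own: structures and harmonic frequencies are those of B3LYP-D3(BJ)/def2-SVP; which member has the lower, that is the more negative, reaction energy is said only for differences above 1.0 kcal/mol; the reaction energies compared come from the single level B3LYP-D3(BJ)/def2-SVP, for the gas phase; a reaction energy is, for both members, the difference between the reactant and the product, each at its lowest located minimum, left-hand side subtracted from right-hand side; each free energy is that of ideal gases at 1 atm and 298.15 K. In electronic energy the reaction energy of the 4-(trifluoromethyl)phenyl member is 6.5 kcal/mol and that of the isopropyl member 3.9 kcal/mol, so that the isopropyl member lies 2.6 kcal/mol lower. The reaction energies in free energy are 6.9 kcal/mol (the 4-(trifluoromethyl)phenyl member) and 4.7 kcal/mol (the isopropyl member); the difference comes to 2.2 kcal/mol, and the lower value belongs to the isopropyl member. The isopropyl member's reaction energy less the 4-(trifluoromethyl)phenyl member's equals the energy of an exchange on paper, in which the isopropyl member's reaction runs forwards and the 4-(trifluoromethyl)phenyl member's backwards. The step from electronic energy to free energy changes the reaction energy of the 4-(trifluoromethyl)phenyl member by +0.4 kcal/mol and that of the isopropyl member by +0.8 kcal/mol; that takes the difference from -2.6 kcal/mol to -2.2 kcal/mol: a change of 0.4 kcal/mol. The count for this class covers 241 pairs built from 183 reactions: a pair's difference changes by a median of 0.4 kcal/mol, against 0.4 kcal/mol for a reaction energy alone, both as sizes; in eight pairs out of ten the change is 0.9 kcal/mol or less; a lower member can be named in electronic energy in 133 pairs: in free energy the same member is lower in 111, the other in none, and the call is too close in 22; that count includes this pair. If the pair is a new one of this class, take the difference as it stands in electronic energy and use that value in free energy: eight pairs out of ten stay within 0.9 kcal/mol; the lower member stays the lower in 111 of 133 pairs that can be ranked; in this class one reaction energy alone shifts no more than a difference changes: 0.4 kcal/mol against 0.4 kcal/mol in the median; agreement between the two settings is counted; the accuracy of the harmonic treatment is a separate matter. This pair's own difference changes by 0.4 kcal/mol between the two settings, within the rule's 0.9 kcal/mol; the ranking is the same both times: the isopropyl member lies lower in electronic energy and in free energy.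

How often such an estimate holds was counted on some computed cases of the class; for further cases it may hold less often.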